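Let us start with what stands on the board. The reactant is `Fc1cc(F)cc([C@@H:4]([CH2:1][CH:3]=[CH2:5])[CH:7]=[CH2:9])c1`, and the product is `Fc1cc(F)cc(/[CH:4]=[CH:7]\[CH2:9][CH2:5][CH:3]=[CH2:1])c1`. C4 is the carbon to watch: it bears the difluorophenyl ring, one hydrogen, the vinyl group made of C7 and C9, and the allyl chain that starts at C1 and runs through C3 to the methylene end C5. So we have two terminal alkenes, joined through C1 and C4. In the product the ring carbon is still attached to C4, but C4 is now an alkene carbon.

Reading across the arrow, C1-C4 breaks. C5-C9 forms. C3-C1 rises to a double bond, C4-C7 rises to a double bond, C5-C3 drops to a single bond, and C7-C9 drops to a single bond. The six reacting atoms form a ring of six at the transition state, and the calculation has it as a chair.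

What would one expect from the drawing alone? The forecaster reasoned that the aryl group on C4 could spread out any radical or allylic character that develops there. It reasoned that this should let C1-C4 stretch while C5-C9 is still long, so that the breaking would lead the making. The forecaster thought that the unsubstituted parent sets the scale of the barrier, and it expected the aryl group to take something off that. The forecaster judged that the symmetric nature of the parent rearrangement should keep the transition state central. It expected a single passage over one transition state, with nothing in between.

Now we walk the path. Two conventions before any value goes on the board: the level is B3LYP-D3(BJ)/def2-SVP in the gas phase and the energies are given in electronic energy, unless something else is named; a barrier is counted from the minimum at the reactant end of the path. Also, bond orders are Wiberg bond orders in the IAO basis and charges are IAO charges.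

We stop partway up the climb and look at the two sigma bonds across the ring of reacting atoms: 27% into the stretch of the path in which the bonds change, the electronic energy at B3LYP-D3(BJ)/def2-SVP in the gas phase stands at 23.5 kcal/mol above the minimum at the reactant end of the path; C5-C9 is 2.42 Å long (bond order 0.14), C1-C4 is 1.86 Å long (0.75).

The next thing to look at is the top of the profile, with the same two distances and bond orders in view. There, 52% into that stretch the energy stands at 31.2 kcal/mol; C5-C9 is 2.18 Å long (bond order 0.40), C1-C4 is 2.15 Å long (0.43).

That point is the summit, and the calculation assigns to it a barrier in electronic energy above the minimum at the reactant end of the path at B3LYP-D3(BJ)/def2-SVP in the gas phase that comes to 31.2 kcal/mol. A single-point energy on the same geometry yields a barrier in electronic energy above the minimum at the reactant end of the path at ωB97M-V/def2-TZVP//B3LYP-D3(BJ)/def2-SVP in the gas phase that comes to 38.3 kcal/mol.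

With the height of the climb on the board, the blind forecast of 29.0 kcal/mol for the barrier in electronic energy above the minimum at the reactant end of the path at B3LYP-D3(BJ)/def2-SVP in the gas phase lies 2.2 kcal/mol under the calculated value.

Where along the bond changes does the summit sit? The blind forecast that the transition state would be central holds: judged by how far the bond changes have come, the transition state is central.

Which of the two sigma bonds moves ahead of the other? For each one we can ask where its own change reaches the midpoint: C1-C4 is half changed at 48% of the stretch of the path in which the bonds change, and C5-C9 is half changed at 58% of that stretch. As to the sequence, the blind forecast that C1-C4 would change before C5-C9 along the path has the numbers leaning in its favour: they put C1-C4 ahead, though not by enough on every measure for a firm call.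

That leaves the profile as a whole, from the reactant end to the product end. The forecast that the path would run in one stage holds: the path runs in one stage.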